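Look at the reaction as drawn: `Cl[C:8]#[N+:9][O-:1].COC(=O)[C:5](SC)=[CH2:6]>>COC(=O)[C@@:5]1(SC)[O:1][N:9]=[C:8](Cl)[CH2:6]1`. What sits on the reacting atoms? Start with the small partner. C8 carries a chlorine atom and is joined by a triple bond to N9, and N9 carries O1. N9 bears a formal plus charge and O1 a formal minus charge, so this partner is a nitrile oxide with chlorine on its carbon end.

Now the other partner. C5 and C6 share the double bond. C5 carries two groups: the methyl ester group, joined through its carbonyl carbon, and the methylthio group, joined through sulfur. C6 is a plain methylene end with two hydrogens. So both substituents of this alkene stand on one carbon.

What has to happen? Count the ends. The nitrile oxide offers C8 and O1, with N9 between them, and the alkene offers C5 and C6. Which end meets which? The oxygen end takes the substituted carbon and the carbon end takes the methylene end: C8-C6 forms and O1-C5 forms, so a ring closes. Read it off the product: O1, N9, C8, C6 and C5, five atoms. The ring holds a double bond between C8 and N9, and C8 keeps its chlorine. N9 and O1 carry no formal charge in the product. C5 now has four different neighbours: O1, C6, the ester group and the methylthio group. It is a stereocentre, drawn with one configuration.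

At the saddle point the reacting atoms form a ring of five atoms, and the ester carbonyl group is s-trans to the reacting C5-C6 double bond. How high is the climb to that saddle point?

Energies are electronic, at B3LYP-D3(BJ)/def2-SVP; the barrier is counted from the complex of the two partners; each number in a solvent rests on single points at the gas-phase geometries and is set against the gas phase; 0.5 kcal/mol or less counts as about the same. The calculation gives a barrier of 6.2 kcal/mol in the gas phase. The structure at that top keeps the chlorine on C8 and both groups on C5. In acetonitrile the conductor-like model raises the barrier by 1.0 kcal/mol and SMD raises it by 0.4 kcal/mol: the second counts as about the same as in the gas phase. In toluene the conductor-like model raises the barrier by 0.5 kcal/mol and SMD raises it by 0.3 kcal/mol: both count as about the same as in the gas phase. In the conductor-like model the barrier comes out about the same in acetonitrile and in toluene: 0.5 kcal/mol apart. Charges are IAO charges. The labelled atoms are O1, N9 and C8 of the nitrile oxide and C5 and C6 of the alkene: C8-C6 and O1-C5 form, C8-N9 drops to a double bond and C6-C5 drops to a single bond. Signs aside, the labelled atoms bear 0.16 e less charge at the transition state than at the reactant end of the path. Take 100 steps computed alike whose labelled atoms bear over 0.10 e less charge, signs aside, at the transition state: acetonitrile in the conductor-like model lowers the barrier in 31 of them, leaves it about the same in 37 and raises it in 32; this step is among the 32 with the higher barrier; in SMD acetonitrile leaves this step's barrier about the same.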